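At the reactant end of the path stands `N[C:1](=O)[O:4]N[C:3](O)=[O:6]`, an open chain. C1 carries an amino group and a doubly bonded oxygen, and it is joined through O4 to a nitrogen. That nitrogen is bonded in turn to C3, which bears a hydroxyl group and the doubly bonded O6. The product is `N[C:1](=O)[O:6][C:3]1(O)N[O:4]1`. Reading one drawing against the other gives the list of changes. C1-O4 breaks. C1-O6 forms, so the carbamoyl group on C1 passes from one oxygen to the other. C3-O4 forms, and with the nitrogen that already links these two atoms a ring of three atoms closes. C3-O6, drawn double in the reactant, drops to a single bond. The four reacting atoms C1, O4, C3 and O6 make up a ring of four atoms in the transition state.

Three questions are open. Where in the stretch of bond change does the transition state lie? Do the ring closure and the transfer of the carbamoyl group go together or one after the other? How high is the barrier?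

Two conventions come before the numbers. For the energies, the level is B3LYP-D3(BJ)/def2-SVP in the gas phase and the energies are given in electronic energy, unless something else is named; a barrier is counted from the minimum at the reactant end of the path. For the electronic quantities, charges are IAO charges and bond orders are Wiberg bond orders in the IAO basis.

The place to look at the start of the stretch is the four-membered array itself: the distance of O6 from C1, the distance of O4 from C3, and the state of the bond that holds the carbamoyl group. The calculation gives that at 1% of the stretch of the path in which the bonds change the electronic energy at B3LYP-D3(BJ)/def2-SVP in the gas phase is 25.3 kcal/mol above the minimum at the reactant end of the path, with C3-O4 at 2.17 Å (bond order 0.03), C1-O6 at 2.21 Å (0.06), C1-O4 at 1.46 Å (0.87).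

The next thing to locate is the top of the profile. According to the calculation, the transition state lies at 50% of the stretch of the path in which the bonds change. There the climb comes out as a barrier of 66.4 kcal/mol in electronic energy above the minimum at the reactant end of the path at B3LYP-D3(BJ)/def2-SVP in the gas phase. A single-point energy on the same geometries gives a barrier of 65.7 kcal/mol in electronic energy above the minimum at the reactant end of the path at ωB97M-V/def2-TZVP//B3LYP-D3(BJ)/def2-SVP in the gas phase.

Beyond the top, attention goes to the same three contacts again. The carbamoyl carbon now stands between its old oxygen and its new one, and O4 faces C3 across the closing ring. The calculation gives that at 74% of the stretch of the path in which the bonds change the electronic energy at B3LYP-D3(BJ)/def2-SVP in the gas phase is 52.9 kcal/mol above the minimum at the reactant end of the path, with C3-O4 at 1.64 Å (bond order 0.64), C1-O6 at 1.46 Å (0.81), C1-O4 at 2.24 Å (0.08).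

What remains is the question of sequence between the ring closure and the two bonds at C1. The calculation finds that along the path C1-O6 changes before C3-O4. It also finds that along the path C3-O4 lags behind C1-O4.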